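`N#C[C:8]#[N+:1][O-:3].N#C[C:7]1=[CH:4]CCC1=O`

A cyano group sits on C8 of `N#C[C:8]#[N+:1][O-:3]`, where C8 is triple-bonded to N1, and N1 is joined to O3. N1 has a positive formal charge and O3 a negative one, and O3 carries no further group. The second partner, `N#C[C:7]1=[CH:4]CCC1=O`, is a ring of five atoms with a double bond between C7 and C4. C7 bears a second cyano group and is joined to the ring's ketone carbon. C4 bears one hydrogen and is joined to a ring methylene group.

Which bonds can form? The two ends of the first partner can meet the double bond in two ways, and each way closes a new ring of five atoms. On the cyano-bearing carbon at carbon path, C8-C7 and O3-C4 form, giving `N#C[C:8]1=[N:1][O:3][C@@H:4]2CCC(=O)[C@:7]12C#N`. On the cyano-bearing carbon at oxygen path, C8-C4 and O3-C7 form, giving `N#C[C:8]1=[N:1][O:3][C@:7]2(C#N)C(=O)CC[C@H:4]12`. On both paths C4-C7 drops to a single bond, and the triple bond C8-N1 becomes a double bond.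

Which of the two should come to the lower barrier? The forecaster judged that frontier orbitals alone would give no large preference. It reasoned that the cyano and acyl groups on C7 would repel an incoming C8. The forecaster expected that the small O3 would reach C7 with far less penalty. It argued that the pairing of C8-C4 with O3-C7 would give the more demanding bond to the open ring methine. The forecaster expected that the cyano-bearing carbon at oxygen path would have the lower barrier.

What follows is electronic energy at ωB97M-V/def2-TZVP on geometries from B3LYP-D3(BJ)/def2-SVP in the gas phase wherever nothing else is named, with each barrier counted from the separated molecules. Concerning the two barriers, the blind forecast that the cyano-bearing carbon at oxygen path would have the lower barrier does not hold: the barrier in electronic energy above the separated molecules at ωB97M-V/def2-TZVP//B3LYP-D3(BJ)/def2-SVP in the gas phase on the cyano-bearing carbon at carbon path, 14.8 kcal/mol, and that on the cyano-bearing carbon at oxygen path, 15.7 kcal/mol, are about the same.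

How wide is the gap between them? The barrier in electronic energy above the separated molecules at ωB97M-V/def2-TZVP//B3LYP-D3(BJ)/def2-SVP in the gas phase of the cyano-bearing carbon at oxygen path and that of the cyano-bearing carbon at carbon path lie 0.9 kcal/mol apart, which counts as about the same. The cyano-bearing carbon at carbon path and the cyano-bearing carbon at oxygen path lie too close to name a winner.

The two transition states share a ring of five reacting atoms: C8, N1, O3, C4 and C7. By bond order is meant the Wiberg bond order in the IAO basis, by charge the IAO charge, at B3LYP-D3(BJ)/def2-SVP. How far have the forming bonds come at these two points? The mean share of their change in bond order that the two forming bonds have made at the transition state of the cyano-bearing carbon at carbon path, 30%, and that at the transition state of the cyano-bearing carbon at oxygen path, 27%, are about the same. As for the place of the saddle points along the way, the transition state is early in both paths.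

Do the two forming bonds of one path keep pace with each other? At the transition state of the cyano-bearing carbon at carbon path, O3-C4 and C8-C7 are about equally far along. Turning to the other pairing, at the transition state of the cyano-bearing carbon at oxygen path, O3-C7 is less advanced than C8-C4. As a single figure for each path, the synchronicity at the transition state of the cyano-bearing carbon at carbon path, 0.95, is larger than that at the transition state of the cyano-bearing carbon at oxygen path, 0.69.

What charges do the reacting atoms bear at these transition states? At the carbon end of the first partner, the charge on C8 at the transition state of the cyano-bearing carbon at carbon path, 0.02 e, is more positive than that at the transition state of the cyano-bearing carbon at oxygen path, -0.01 e. At its oxygen end, the charge on O3 at the transition state of the cyano-bearing carbon at oxygen path, -0.22 e, is more positive than that at the transition state of the cyano-bearing carbon at carbon path, -0.26 e. On the ring partner, the cyano-bearing carbon at carbon path shows -0.12 e on C7 at the transition state of the cyano-bearing carbon at carbon path and -0.03 e on C4. The cyano-bearing carbon at oxygen path shows -0.09 e on C4 at the transition state of the cyano-bearing carbon at oxygen path and -0.07 e on C7.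

How do the two products stand against the separated molecules? The reaction energy in electronic energy between the separate, relaxed molecules of the two sides at ωB97M-V/def2-TZVP//B3LYP-D3(BJ)/def2-SVP in the gas phase on the cyano-bearing carbon at carbon path, -40.4 kcal/mol, is lower than that on the cyano-bearing carbon at oxygen path, -38.5 kcal/mol.

What do the barriers look like in the second set of energies? The barrier in electronic energy above the separated molecules at B3LYP-D3(BJ)/def2-SVP in the gas phase on the cyano-bearing carbon at carbon path, 12.2 kcal/mol, and that on the cyano-bearing carbon at oxygen path, 11.6 kcal/mol, are about the same.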